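What stays the same on both sides of this step: every bond, the amide, the whole aromatic end. Only the shape of one ring is in play. Here is the molecule, start and end alike: `c1c(N(C)C)cccc1-n1c(c2c(cc(OC)c(c2)OC)c(c1)[C:4](=[O:9])[N:6]1[CH2:2][CH2:1][CH:8]([CH2:7][CH2:5]1)[C:3]#CC)=O`

Behind both geometries and energies stands a neural network potential, OrbMol v2.

Reading the drawing, the saturated ring runs N6, C2, C1, C8, C7, C5 and back to N6, and those are the atoms that move. The step is a piperidine ring passing out of its chair. C1, C2, C5 and C7 are plain methylene carbons, and C8 is the one ring carbon with a substituent. That substituent is an alkyne arm: C3 is bonded to C8 and triple-bonded to the next carbon, which ends in a methyl group. Across the ring, N6 has no hydrogen. It is bonded to C2, C5 and C4, and C4 is the carbonyl carbon bearing O9. From C4 the chain leads on to an isoquinolone core, with a pair of methoxy groups on its benzo ring and, on its ring nitrogen, a phenyl group carrying a dimethylamino group.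

The drawing leaves several things open. Which way does the arm on C8 point in the chair? Is this chair the lower of the two? Where does the ring go when it leaves? What happens at N6 and along N6-C4 on the way? And what does the trip cost?

Start with the arm. In the chair, C3 on C8 is axial. Whether this chair is the lower of the two was not computed.

Then the ring itself. A chair stands at the start and a boat-like form at the end.

Then the amide end. The sum of the three bond angles at N6 reads 360° at the saddle, against about 355° in the chair and about 355° in the boat-like form. The twist about N6-C4 (zero when flat) measures about 0° in the transition state.

Now the energies. Counting starts at the first minimum, in gas-phase electronic energy. The ring has to climb an 8.0 kcal/mol barrier. The path started from one starting conformer. The end lies 3.3 kcal/mol above the start. Once there, the ring faces a barrier of 4.7 kcal/mol for the way back.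

The potential was built to copy ωB97M-V/def2-TZVPD. All of these numbers belong to the one path traced along C7-C5-N6-C2-C1-C8. Other ways out of this chair, and the other chair, were not computed.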